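`C[C:5]#[N+:1][CH-:8][C:2](Oc1ccccc1)=[CH2:9]>>C[C:5]1=[N:1][CH:8]=[C:2](Oc2ccccc2)[CH2:9]1`

`CC(C)(C)O[C:2](=[CH2:9])[CH-:8][N+:1]#[C:5]C>>CC(C)(C)O[C:2]1=[CH:8][N:1]=[C:5](C)[CH2:9]1`

The pair shown is made of two reactions of a single class: from left to right as drawn, a 1,5-electrocyclisation of a C-vinyl nitrile ylide each time.

The phenoxy member and the tert-butoxy member share the same reacting skeleton. On the left-hand side of each stands an open chain: a methyl group on C5, C5 triple-bonded to N1, then C8, C2 and the terminal methylene carbon C9, with a double bond between C2 and C9, a positive charge on N1 and a negative charge on C8. On the right-hand side stands an uncharged five-membered ring of C5, N1, C8, C2 and C9. The bond that the right-hand side has and the left-hand side lacks is C5-C9, which closes the ring. No link between two atoms is gone. C5-N1 drops to a double bond, C2-C9 drops to a single bond, and C8-C2 rises to a double bond. The one group that changes is joined to C2 through an oxygen atom: that oxygen carries a phenyl ring in the phenoxy member and a tertiary butyl group in the tert-butoxy member. On both sides the group stands on C2, an atom whose bonds change, and C2 is next to C9, one end of the new bond.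

The four numbers rest on the structures optimised at B3LYP-D3(BJ)/def2-SVP, on which the harmonic frequencies are computed at the same level; only the kind of energy changes; level and medium stay B3LYP-D3(BJ)/def2-SVP and the gas phase; lower means more negative or less positive, and a lower member is named only where the two differ by more than 1.0 kcal/mol; either member's reaction energy is a difference between the reactant and the product, each at its lowest located minimum: right-hand side less left-hand side; each free energy is that of ideal gases at 1 atm and 298.15 K.

In electronic energy the phenoxy member shows a reaction energy of -38.9 kcal/mol, the tert-butoxy member one of -40.1 kcal/mol: the tert-butoxy member is lower in reaction energy by 1.2 kcal/mol.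

The phenoxy member's reaction energy in free energy amounts to -34.8 kcal/mol, the tert-butoxy member's to -36.7 kcal/mol: a difference of 1.9 kcal/mol, and the tert-butoxy member lies lower.

The difference, the tert-butoxy member's reaction energy less the phenoxy member's, is what a formal exchange would cost or give: the tert-butoxy member's reaction forwards together with the phenoxy member's backwards.

Between electronic energy and free energy the shifts in reaction energy are +4.1 kcal/mol for the phenoxy member, +3.4 kcal/mol for the tert-butoxy member; the difference between the two changes by 0.7 kcal/mol, from -1.2 kcal/mol to -1.9 kcal/mol.

The count for this class covers 112 pairs built from 98 reactions: this change of the kind of energy shifts a reaction energy by 3.9 kcal/mol and the difference within a pair by 0.6 kcal/mol, median sizes; in eight pairs out of ten the difference changes by at most 1.1 kcal/mol; 81 pairs can be ranked in electronic energy, and in free energy the ranking is unchanged in 78, reversed in none and lost, as too close, in 3; this pair is part of that count.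

Looking ahead to the next pair of this class, the difference in electronic energy is kept as the estimate in free energy, with 1.1 kcal/mol either way covering eight cases out of ten; of the 81 ranked pairs the ranking survives in 78; single reaction energies are shifted at least twice as much, 3.9 kcal/mol against 0.6 kcal/mol in the median; the 1.1 kcal/mol reflects how the differences scatter, not how accurate the harmonic treatment is.

For this pair the rule is off by 0.7 kcal/mol, a miss within the 1.1 kcal/mol that covers eight pairs in ten; and the tert-butoxy member keeps the lower reaction energy from electronic energy to free energy.

How often such an estimate holds was counted on some computed cases of the class; for further cases it may hold less often.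

The electronic reaction energies are better taken from ωB97M-V/def2-TZVP, which on the same geometries gives -47.1 kcal/mol for the phenoxy member and -48.4 kcal/mol for the tert-butoxy member.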